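Student: In the reaction `[CH-:4]=[NH2+:9].C=N[CH:8]([NH2:5])[CH2:2]C>>[H]/[N:5]=[CH:8]/N=C.C[CH2:2][CH2:4][NH2:9]`, how do I follow four bonds changing between two molecules, and where does the top of the hill lie?

Tutor: Start with what the drawings show. The small partner, `[CH-:4]=[NH2+:9]`, has a carbon C4 that carries a formal negative charge and a single hydrogen, and it is joined to N9, an amino nitrogen drawn with a formal positive charge. The other partner, `C=N[CH:8]([NH2:5])[CH2:2]C`, is built around C8. That carbon holds four different things: the amino nitrogen N5 with its hydrogen H5, the methylene carbon C2 of an ethyl group, a nitrogen that is doubly bonded to a terminal methylene group, and one hydrogen of its own.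

Now compare with the products. In `C[CH2:2][CH2:4][NH2:9]` the carbon C4 has acquired both H5 and the ethyl group through C2, C4-N9 drops to a single bond, and N9 is a plain amino group. In `[H]/[N:5]=[CH:8]/N=C` the carbon C8 has given up its ethyl group, N5 has given up H5, and C8-N5 rises to a double bond. Reading the changes bond by bond: C4-H5 forms, C4-C2 forms, H5-N5 breaks, and C2-C8 breaks. The atoms C4, H5, N5, C8 and C2 make up a ring of five at the transition state, and N9 stands outside that ring, attached to C4.

That leaves three questions. Do the hydrogen and the ethyl group travel to C4 in one motion or one after the other? Where along the path does the transition state sit? How high is it?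

Two conventions are needed. On the bonding measures, the bond orders are of Wiberg's kind, in the IAO basis and the charges are IAO charges. On the energies, what follows is electronic energy at B3LYP-D3(BJ)/def2-SVP in the gas phase wherever nothing else is named, with each barrier counted from the complex of the two partners.

Look at the reactant end of the path, and there at how H5 stands between N5 and C4 and how C2 stands between C8 and C4: 1% into the stretch of the path in which the bonds change, the electronic energy at B3LYP-D3(BJ)/def2-SVP in the gas phase stands at 16.2 kcal/mol above the complex of the two partners; C4-H5 is 1.84 Å long (bond order 0.13), C4-C2 is 2.61 Å long (0.04), H5-N5 is 1.05 Å long (0.80), C2-C8 is 1.63 Å long (0.93).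

Next comes the question of where the saddle point lies, and the calculation places it as follows: the transition state comes at 32% of the stretch of the path in which the bonds change. Judging the hydrogen against the ethyl group there, at the transition state, C4-C2 is less advanced than C4-H5. For the two bonds at C2, at the transition state, C4-C2 is less advanced than C2-C8.

The height is then the natural thing to ask about. The path tops out at a barrier in electronic energy above the complex of the two partners at B3LYP-D3(BJ)/def2-SVP in the gas phase that comes to 50.1 kcal/mol. A single-point energy on the same geometry yields a barrier in electronic energy above the complex of the two partners at ωB97M-V/def2-TZVP//B3LYP-D3(BJ)/def2-SVP in the gas phase that comes to 57.3 kcal/mol.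

Now the sequence. For the hydrogen, along the path H5-N5 and C4-H5 change together. For the two new bonds at C4, along the path C4-H5 changes before C4-C2. For the ethyl group itself, along the path C2-C8 changes before C4-C2.

What remains to inspect is the product side of the path. Keep your eye on C2 and its distances to C8 and to C4, and check where H5 has settled: 75% into the stretch of the path in which the bonds change, the electronic energy at B3LYP-D3(BJ)/def2-SVP in the gas phase stands at 27.3 kcal/mol above the complex of the two partners; C4-H5 is 1.10 Å long (bond order 0.89), C4-C2 is 2.15 Å long (0.70), H5-N5 is 1.89 Å long (0.06), C2-C8 is 2.55 Å long (0.07).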